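`[CH:4]#[N+:5][NH-:9].c1cncc([C:1]#[CH:2])c1`

Two bonds have to be made here: C4-C1 forms and N9-C2 forms. None is marked as breaking. The partners are `[CH:4]#[N+:5][NH-:9]`, a chain of three heavy atoms C4, N5 and N9, and `[CH:2]#[C:1]c1cccnc1`, a pyridine ring that carries the alkyne C1-C2. With labels the step reads `[CH:4]#[N+:5][NH-:9].c1cncc([C:1]#[CH:2])c1>>c1cncc(-[c:1]2[cH:4][n:5][nH:9][cH:2]2)c1`. C4 goes to C1, the alkyne carbon that bears the pyridine ring, and N9 goes to the terminal carbon C2. The drawn triple bonds C1-C2 and C4-N5 drop to ring bonds of the product `c1cncc(-[c:1]2[cH:4][n:5][nH:9][cH:2]2)c1`. At the saddle point the reacting atoms C1, C2, N9, N5 and C4 form a ring of five atoms.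

What has to be known before any height is quoted? The convention. For everything below, the level is B3LYP-D3(BJ)/def2-SVP in the gas phase and the energies are given in electronic energy, unless something else is named; a barrier is counted from the separated molecules. All stationary points were optimised at that level, and every other level is a single point on those structures.

How high is the saddle point at the geometry's own level? The optimised structures yield a barrier in electronic energy above the separated molecules at B3LYP-D3(BJ)/def2-SVP in the gas phase that comes to 6.8 kcal/mol. And what lies on the product side? There the calculation finds a reaction energy of -109.6 kcal/mol in electronic energy between the separate, relaxed molecules of the two sides at B3LYP-D3(BJ)/def2-SVP in the gas phase.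

How does the number differ when the level is changed? Take the nearest name to begin with. The single point delivers a barrier in electronic energy above the separated molecules at B3LYP/6-31G(d)//B3LYP-D3(BJ)/def2-SVP in the gas phase that comes to 10.7 kcal/mol. Against the home value, in electronic energy in the gas phase, the change from B3LYP-D3(BJ)/def2-SVP to B3LYP/6-31G(d)//B3LYP-D3(BJ)/def2-SVP raises the barrier, counted from the separated molecules, by 3.9 kcal/mol.

Next comes the family of three levels that share one name and differ in basis set. With the home basis set, in electronic energy in the gas phase, the change from B3LYP-D3(BJ)/def2-SVP to ωB97X-D/def2-SVP//B3LYP-D3(BJ)/def2-SVP raises the barrier, counted from the separated molecules, by 2.4 kcal/mol. The second of the three brings a barrier in electronic energy above the separated molecules at ωB97X-D/6-311+G(d,p)//B3LYP-D3(BJ)/def2-SVP in the gas phase that comes to 9.8 kcal/mol. For the third, in electronic energy in the gas phase, the change from B3LYP-D3(BJ)/def2-SVP to ωB97X-D/def2-TZVP//B3LYP-D3(BJ)/def2-SVP raises the barrier, counted from the separated molecules, by 4.6 kcal/mol. What does that third level say of the product side? It returns a reaction energy of -110.3 kcal/mol in electronic energy between the separate, relaxed molecules of the two sides at ωB97X-D/def2-TZVP//B3LYP-D3(BJ)/def2-SVP in the gas phase.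

One level is left. What does it make of the same saddle point? Its answer is a barrier in electronic energy above the separated molecules at ωB97M-V/def2-TZVP//B3LYP-D3(BJ)/def2-SVP in the gas phase that comes to 9.5 kcal/mol.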